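A forecaster given this step could see the drawn structures, the bonds that change, the level and the medium, and could see no number of the calculation. The height of the barrier and the geometry of the saddle point could only be reasoned toward from those drawings.

The step is `CCC(=O)/[C:1](=[CH:5]\COC[CH:7]=[CH2:4])[CH:3]=[CH2:9]>>CCC(=O)[C:1]1=[CH:3][CH2:9][CH2:4][C@H:7]2COC[C@H:5]21`. The step drawn here, read from left to right, is an intramolecular Diels-Alder reaction.

Read from the drawing, the open-chain reactant holds a conjugated run of four carbons, C9, C3, C1 and C5, with double bonds at C3-C9 and C1-C5. An ethyl ketone group stands on C1. The end carbon C5 carries a methylene, an ether oxygen and a further methylene, and that chain ends at C7 of a vinyl group made up of C7 and C4. Two bonds form, C5-C7 and C9-C4. C1-C3 rises to a double bond, while C5-C1, C3-C9 and C7-C4 each drop to a single bond. The product has a six-membered all-carbon ring fused to a five-membered ring that holds the oxygen. The ketone group stays on C1, which now belongs to the double bond of the ring.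

From this drawing the forecaster reasoned that a ketone on the internal carbon C1 would not strongly polarise the diene termini toward an unactivated alkene. It judged the two partners poorly matched, and it expected the reaction to rely on the tether for help. The forecaster expected a barrier above that of an activated dienophile and below that of a bimolecular case because the tether should pre-organise the reactants. The forecaster reasoned that the three-atom linker would hold C5 and C7 close. It mistakenly expected the nearby ether oxygen, which lies beyond a saturated methylene and in fact withdraws electrons inductively, to make that carbon slightly more nucleophilic. C5-C7 should therefore be the more developed bond, and C9-C4 between the two free termini should lag behind it. The forecaster reasoned that both forming bonds would still be long relative to the product at the saddle point. It judged that conjugation between the ketone and the diene would be only partly lost there, and it concluded that the transition state would lie centrally between the open chain and the bicyclic product.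

Now the calculation, and the climb comes first. Here the level is ωB97M-V/def2-TZVP//B3LYP-D3(BJ)/def2-SVP in the gas phase, energies are told in electronic energy and a barrier is measured from the reactant at its lowest located minimum, save where something else is named. On the geometries optimised at B3LYP-D3(BJ)/def2-SVP, the saddle point's and those of the minima on both sides, the barrier in electronic energy above the reactant at its lowest located minimum in the gas phase comes to 19.2 kcal/mol at B3LYP-D3(BJ)/def2-SVP, 21.2 kcal/mol at M06-2X/6-31G(d), 16.9 kcal/mol at PBE0-D3(BJ)/def2-SVP, 23.3 kcal/mol at ωB97X-D/def2-SVP and 24.5 kcal/mol at ωB97M-V/def2-TZVP. The blind forecast of 26.0 kcal/mol for the barrier in electronic energy above the reactant at its lowest located minimum at ωB97M-V/def2-TZVP//B3LYP-D3(BJ)/def2-SVP in the gas phase was 1.5 kcal/mol too high, which counts as a hit. Over the full step, the calculation arrives at a reaction energy that comes to -47.0 kcal/mol in electronic energy between the reactant and the product, each at its lowest located minimum at ωB97M-V/def2-TZVP//B3LYP-D3(BJ)/def2-SVP in the gas phase.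

Next comes the geometry of the saddle point, whose ring fusion is cis. The optimised structure has C5-C7 measuring 2.25 Å at the transition state. On this bond, the forecast of 2.18 Å for C5-C7 was 0.07 Å too short, which counts as a hit. At the opposite end of the new ring the same structure has C9-C4 measuring 2.29 Å. The forecast of 2.32 Å for C9-C4 was 0.03 Å too long, which counts as a hit. C9-C4 at the transition state, 2.29 Å, is longer than C5-C7, 2.25 Å. The finished bonds come to C5-C7 measuring 1.55 Å at the product end of the path and C9-C4 measuring 1.53 Å.

By bond order is meant the Wiberg bond order in the IAO basis, by charge the IAO charge, at B3LYP-D3(BJ)/def2-SVP. The bond order of C5-C7 at the transition state, 0.31, and that of C9-C4, 0.34, are about the same. Within the diene the same point has a C1-C3 bond order of 1.31 at the transition state, a C5-C1 bond order of 1.44 and a C3-C9 bond order of 1.55. The vinyl group has a C7-C4 bond order of 1.55. The path has a single stage, and along the path C9-C4 and C5-C7 change together. At the transition state, C9-C4 and C5-C7 are about equally far along, with a synchronicity of 0.98 at the transition state. C5-C7 stands at 32% of its change in bond order at the transition state, and C9-C4 stands at 33% of its change in bond order. On average the two forming bonds stand at 33% of their change in bond order. As to where the saddle point stands on the path, the blind forecast that the transition state would be central does not hold: the saddle point is early.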